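What can be read off the drawing before any number is asked for? The reactant is `[H]/[N:4]=[CH:2]/N[CH:9]=[C:6](C)[CH3:8]`. C9 is one end of a carbon-carbon double bond and carries a hydrogen and the central nitrogen of the chain. C6, the other end, carries two methyl groups, and one of them is C8 with the hydrogen H8. On the far side of the central nitrogen sits C2, which is doubly bonded to N4, and N4 bears one hydrogen of its own. The product is `C[C:6]([CH:9]1N[CH:2]1[NH2:4])=[CH2:8]`. A ring of three atoms has closed there, made of C9, C2 and the central nitrogen.

Which bonds must change to get from one drawing to the other? C9-C2 forms. N4-H8 forms. C8-H8 breaks. C9-C6 drops to a single bond, C6-C8 rises to a double bond, and C2-N4 drops to a single bond. The reacting atoms H8, C8, C6, C9, C2 and N4 make up a ring of six atoms at the transition state.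

What would one expect from the structures alone? The forecaster reasoned that the product would pay for its three-membered ring and for the conjugation given up along the chain. It reasoned that the step should therefore cost energy overall and that the transition state should lie late. The forecaster judged a methyl hydrogen to be a poor hydrogen to hand over, and it thought that the receiving nitrogen would offer little pull. The barrier was expected to lie above ordinary values for ring-shaped rearrangements of this kind. On the sequence, the forecaster argued that stretching C8-H8 toward N4 should be the cheapest motion, and it expected N4-H8 to respond after that. It expected the ring closure to come at the end, so that the path would run in two stages over a single saddle.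

Two conventions have to be fixed before anything can be checked. For energies, barriers are counted from the minimum at the reactant end of the path; unless something else is named they are given in electronic energy, in the gas phase, at B3LYP-D3(BJ)/def2-SVP. For bonding, bond orders are Wiberg bond orders in the IAO basis.

Where do the three changing sigma bonds stand near the reactant end of the stretch? The calculation finds that at 3% of the stretch of the path in which the bonds change the electronic energy at B3LYP-D3(BJ)/def2-SVP in the gas phase is 24.9 kcal/mol above the minimum at the reactant end of the path, with C9-C2 at 2.16 Å (bond order 0.07), N4-H8 at 1.91 Å (0.06), C8-H8 at 1.11 Å (0.88).

How high is the top? The calculation gives a 48.6 kcal/mol barrier in electronic energy above the minimum at the reactant end of the path at B3LYP-D3(BJ)/def2-SVP in the gas phase, and beside it stands a 51.6 kcal/mol barrier in electronic energy above the minimum at the reactant end of the path at ωB97M-V/def2-TZVP//B3LYP-D3(BJ)/def2-SVP in the gas phase. On the height of the top, the blind forecast of 45.0 kcal/mol for the barrier in electronic energy above the minimum at the reactant end of the path at B3LYP-D3(BJ)/def2-SVP in the gas phase came out 3.6 kcal/mol too low.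

Where on the stretch does that top sit? According to the calculation, the transition state comes at 44% of the stretch of the path in which the bonds change. On its position, the blind forecast that the transition state would be late does not hold: judged by how far the bond changes have come, the transition state is central.

What of the hydrogen and its two partners? On the sequence, the forecast that C8-H8 would change before N4-H8 along the path stays open: the calculation does not settle it.

The carbon-carbon distance and the place of H8 are what to look at on the product side of the top. The calculation finds that at 77% of the stretch of the path in which the bonds change the electronic energy at B3LYP-D3(BJ)/def2-SVP in the gas phase is 39.4 kcal/mol above the minimum at the reactant end of the path, with C9-C2 at 1.78 Å (bond order 0.66), N4-H8 at 1.04 Å (0.82), C8-H8 at 1.90 Å (0.07).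

Does the path show a break into separate parts? On its shape, the blind forecast that the path would run in two stages does not hold: the path runs in one stage.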